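`O=[C:5]=[CH:7]Cl.COc1ccccc1[CH:8]=[O:4]>>COc1ccccc1[C@H:8]1[C@@H:7](Cl)[C:5](=O)[O:4]1`

`O=[C:5]=[CH:7]Cl.Fc1cc(F)cc([CH:8]=[O:4])c1>>O=[C:5]1[C@@H:7](Cl)[C@@H:8](c2cc(F)cc(F)c2)[O:4]1`

As drawn, from left to right, either reaction is a [2+2] cycloaddition of a ketene with a carbonyl compound to a beta-lactone.

The 2-methoxyphenyl member and the 3,5-difluorophenyl member start from the same partner, chloroketene. Its C5 is the central ketene carbon, which carries the ketene oxygen, and its C7 carries the chlorine and one hydrogen. The other partner in each is an aromatic aldehyde, with C8 as the aldehyde carbon and O4 as the aldehyde oxygen. Two bonds form in both reactions: C7-C8 and C5-O4. C7-C5 drops to a single bond, and C8-O4 drops to a single bond.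

The one group that changes is the aryl ring on C8. It sits directly on an atom that takes on a new bond. In the 2-methoxyphenyl member, a methoxy group stands on the ring carbon next to the one bonded to C8. In the 3,5-difluorophenyl member, two fluorines stand on the two meta carbons of the ring, counted from that same attachment point.

Each product is a beta-lactone, a four-membered ring of three carbons and one oxygen. In it, C5 is the carbonyl carbon, C7 keeps the chlorine and C8 keeps the aryl ring.

The level B3LYP-D3(BJ)/def2-SVP and the gas phase hold for every barrier here; two barriers that lie 1.0 kcal/mol or less apart count as too close to call; a barrier means, for both members, the height above the separated molecules; both kinds of energy rest on the geometries computed at B3LYP-D3(BJ)/def2-SVP, and the harmonic frequencies are computed there too; a free energy here means 298.15 K and an ideal gas at 1 atm for every molecule; two freely moving molecules have become one body at the saddle point, which trades translation and rotation for vibration, and the free energy counts this trade where the electronic energy does not.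

The 2-methoxyphenyl member's barrier stands at 10.3 kcal/mol and the 3,5-difluorophenyl member's at 13.1 kcal/mol in electronic energy, a gap of 2.8 kcal/mol with the 2-methoxyphenyl member as the lower.

The 2-methoxyphenyl member comes to a barrier of 24.2 kcal/mol in free energy, the 3,5-difluorophenyl member to one of 26.8 kcal/mol; between the two lies a gap of 2.6 kcal/mol, the 2-methoxyphenyl member being the lower.

Between electronic energy and free energy the two barriers move by +13.9 kcal/mol (the 2-methoxyphenyl member) and +13.7 kcal/mol (the 3,5-difluorophenyl member); the gap between the two, counted as the 3,5-difluorophenyl member's barrier less the 2-methoxyphenyl member's, changes from +2.8 kcal/mol to +2.6 kcal/mol, by 0.2 kcal/mol.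

Across 461 counted pairs of 357 reactions in this class, a gap moves by 0.3 kcal/mol in the median where a barrier moves by 14.1 kcal/mol (sizes alone), and by 0.8 kcal/mol or less in eight pairs of ten; counted over the 338 pairs whose gap is called in electronic energy: the same order in free energy in 325, the other order in none, too close to call in 13; this pair is one of those counted.

When a further pair of the class is taken up, take the gap in electronic energy as the estimate of the gap in free energy, usually to within 0.8 kcal/mol; a barrier by itself moves by 14.1 kcal/mol in the median, at least twice as far as a gap (0.3 kcal/mol); these numbers leave aside how near the harmonic treatment comes to the truth.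

For this pair the gap's move is 0.2 kcal/mol: within the 0.8 kcal/mol of eight in ten; the 2-methoxyphenyl member has the lower barrier in electronic energy and in free energy alike: the order holds.

How often such an estimate holds was counted on some computed cases of the class; for further cases it may hold less often.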